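`C[NH:1][CH:6](C)[C:5](O)=[O:4]`

A: Start with the ring. Six atoms take part: N1, H1, O4, C5, H6 and C6. N1 is bonded to C6, C6 to C5, and C5 to O4. H1 sits on N1 and H6 sits on C6.

B: Give me the structures.

A: The reactant is `C[NH:1][CH:6](C)[C:5](O)=[O:4]` and the product is `C/[N:1]=[C:6](\C)[CH:5](O)[OH:4]`. Four bonds to hydrogen are rewritten. C6-H6 breaks and C5-H6 forms, so H6 moves from one carbon to its neighbour. N1-H1 breaks and O4-H1 forms, so H1 crosses from nitrogen to the carbonyl oxygen.

B: And the skeleton?

A: C6-N1 rises to a double bond, and C5-O4 drops to a single bond. The acid carbon ends up carrying two hydroxyl groups and H6.

B: Then three things are open. Do the two hydrogens travel at once or one after the other? Where on the path does the transition state lie? How high is it?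

A: Two conventions are needed for that. For the bond orders, the charges are IAO charges and the bond orders are of Wiberg's kind, in the IAO basis. For the energies, the level is B3LYP-D3(BJ)/def2-SVP in the gas phase and the energies are given in electronic energy, unless something else is named; a barrier is counted from the minimum at the reactant end of the path.

B: Take the sequence of the two hydrogens.

A: The calculation gives a clear sequence: along the path N1-H1 lags behind C6-H6.

B: What of the two bonds to H1 among themselves?

A: Along the path N1-H1 and O4-H1 change together.

B: Is there any resting place between the two transfers?

A: By the calculation, the path has a single stage.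

B: Now the top of the path. Look at H6 between its two carbons there, and at whether H1 still belongs to N1.

A: 32% into the stretch of the path in which the bonds change, the electronic energy at B3LYP-D3(BJ)/def2-SVP in the gas phase stands at 48.3 kcal/mol above the minimum at the reactant end of the path; C5-H6 is 1.29 Å long (bond order 0.56), O4-H1 is 2.02 Å long (0.06), C6-H6 is 1.69 Å long (0.23), N1-H1 is 1.03 Å long (0.81).

B: That point is the saddle itself?

A: Yes, the transition state lies at 32% of the stretch of the path in which the bonds change.

B: Then name the height.

A: The calculation gives a barrier of 48.3 kcal/mol in electronic energy above the minimum at the reactant end of the path at B3LYP-D3(BJ)/def2-SVP in the gas phase. On the same geometry, the second method gives a barrier of 50.0 kcal/mol in electronic energy above the minimum at the reactant end of the path at ωB97M-V/def2-TZVP//B3LYP-D3(BJ)/def2-SVP in the gas phase.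

B: What remains is H1. Go to the product end of the stretch and look at its distances to N1 and to O4, and at what is left between C6 and H6.

A: 98% into the stretch of the path in which the bonds change, the electronic energy at B3LYP-D3(BJ)/def2-SVP in the gas phase stands at 26.7 kcal/mol above the minimum at the reactant end of the path; C5-H6 is 1.12 Å long (bond order 0.89), O4-H1 is 1.00 Å long (0.68), C6-H6 is 2.13 Å long (0.00), N1-H1 is 1.59 Å long (0.19).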